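Same two molecules, two ways to join them. On one side stands the nitrile oxide `C=C[C:5]#[N+:3][O-:1]`, with the vinyl group on C5, N3 in the middle and O1 at the other terminus. On the other stands the alkyne `COC[C:6]#[CH:8]`, with the methoxymethyl group on C6 and a hydrogen on C8. The atoms that take new bonds are C5 and O1 in the nitrile oxide, C6 and C8 in the alkyne, and there are two ways to pair them up.

Pairing one is the substituted carbon at carbon path, drawn as `C=C[C:5]#[N+:3][O-:1].COC[C:6]#[CH:8]>>C=C[c:5]1[n:3][o:1][cH:8][c:6]1COC`. Here C5-C6 forms and O1-C8 forms. Walk round the new ring: C5, N3, O1, C8, C6, back to C5, five atoms. In the product `C=C[c:5]1[n:3][o:1][cH:8][c:6]1COC` the methoxymethyl group stands on the ring carbon bonded to C5, and the hydrogen-bearing C8 is bonded to O1.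

Pairing two is the substituted carbon at oxygen path, drawn as `C=C[C:5]#[N+:3][O-:1].COC[C:6]#[CH:8]>>C=C[c:5]1[n:3][o:1][c:6](COC)[cH:8]1`. The partners are swapped: C5-C8 forms and O1-C6 forms. The walk now goes C5, N3, O1, C6, C8, back to C5, again five atoms. In the product `C=C[c:5]1[cH:8][c:6](COC)[o:1][n:3]1` the methoxymethyl group stands on the ring carbon bonded to O1, and the hydrogen-bearing C8 is bonded to C5.

Two new bonds form on each path. C5-N3 and C6-C8 are drawn triple in the starting molecules and are ring bonds in both products. The vinyl group and the methoxymethyl group stay attached where they were, and the whole difference between the two products is which ring carbon holds the side chain.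

Open questions for these notes. How far apart are the reacting atoms at each transition state? How far have the new bonds come there? How high is each barrier? Does the calculation separate the two paths at all? And how do the two products compare?

On both paths the reacting atoms at the transition state form a ring of five atoms. By bond order is meant the Wiberg bond order in the IAO basis, at B3LYP-D3(BJ)/def2-SVP.

Start with pairing one, C5 with C6 and O1 with C8. The optimised structure has C5-C6 at 2.25 Å and O1-C8 at 2.27 Å at the transition state of the substituted carbon at carbon path. C5-C6 has made 22% of its change in bond order, and O1-C8 has made 19% of its change in bond order.

Now pairing two, C5 with C8 and O1 with C6. This saddle point shows C5-C8 at 2.20 Å and O1-C6 at 2.41 Å at the transition state of the substituted carbon at oxygen path. C5-C8 has made 22% of its change in bond order, and O1-C6 has made 15% of its change in bond order.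

On to the energies: the setting, unless another is named: electronic energy, ωB97M-V/def2-TZVP//B3LYP-D3(BJ)/def2-SVP, the gas phase, with a barrier measured from the separated molecules. Both paths begin from the same pair of molecules, and side by side, the barrier in electronic energy above the separated molecules at ωB97M-V/def2-TZVP//B3LYP-D3(BJ)/def2-SVP in the gas phase on the substituted carbon at carbon path, 14.2 kcal/mol, and that on the substituted carbon at oxygen path, 13.8 kcal/mol, are about the same. Written as a gap, the barrier in electronic energy above the separated molecules at ωB97M-V/def2-TZVP//B3LYP-D3(BJ)/def2-SVP in the gas phase of the substituted carbon at oxygen path and that of the substituted carbon at carbon path lie 0.4 kcal/mol apart, which counts as about the same. On the question of separating the two, the substituted carbon at oxygen path and the substituted carbon at carbon path lie too close to name a winner.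

Where do the two saddle points sit along their paths? The transition state is early in both paths.

And how do the two new bonds of pairing one stand against each other? At the transition state of the substituted carbon at carbon path, C5-C6 and O1-C8 are about equally far along.

Next, the two products. The reaction energy in electronic energy between the separate, relaxed molecules of the two sides at ωB97M-V/def2-TZVP//B3LYP-D3(BJ)/def2-SVP in the gas phase on the substituted carbon at oxygen path, -86.2 kcal/mol, is lower than that on the substituted carbon at carbon path, -84.9 kcal/mol.

Last, for the method that made the geometries, the barrier in electronic energy above the separated molecules at B3LYP-D3(BJ)/def2-SVP in the gas phase on the substituted carbon at carbon path, 9.0 kcal/mol, and that on the substituted carbon at oxygen path, 9.4 kcal/mol, are about the same.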